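`Clc1cccc(-c2cc[n:2][c:7]([N:9]=[N+:4]=[N-:3])c2)c1`

Let us start with what we can read off the board. The ring nitrogen N2 sits in a pyridine ring, and its neighbour C7 carries the azide group through N9. That chain runs from N9 through N4 to the terminal N3. A chlorophenyl group sits on the ring carbon opposite N2. Here is the step we want to think through: `Clc1cccc(-c2cc[n:2][c:7]([N:9]=[N+:4]=[N-:3])c2)c1>>Clc1cccc(-c2cc[n:2]3[n:3][n:4][n:9][c:7]3c2)c1`.

The step drawn here, read from left to right, is an azide-tetrazole ring closure.

The one bond that forms is N2-N3. The product carries a five-membered ring of four nitrogens and one carbon, fused to the six-membered ring.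

What does the closure cost? The forecaster reasoned that the attacking nitrogen must bend the azide group and bring two nitrogen lone pairs close, and that this should cost energy. The forecaster expected a concerted path to keep that cost in check. The forecaster argued that the azide group must rotate to point N3 toward N2, and that this cost should count in the barrier. For the end of the step, the forecaster reasoned that gaining a second aromatic ring and converting the azide group into a tetrazole should leave the closed form below the open one. The aryl group was thought to withdraw electron density from N2, which should trim that benefit.

Now we fix our convention: energies are given in electronic energy at ωB97M-V/def2-TZVP//B3LYP-D3(BJ)/def2-SVP in the gas phase, unless something else is named, and a barrier is counted from the reactant at its lowest located minimum.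

The calculation finds a barrier of 20.2 kcal/mol in electronic energy above the reactant at its lowest located minimum at ωB97M-V/def2-TZVP//B3LYP-D3(BJ)/def2-SVP in the gas phase for this closure. On the height of the climb, the blind forecast of 23.0 kcal/mol for the barrier in electronic energy above the reactant at its lowest located minimum at ωB97M-V/def2-TZVP//B3LYP-D3(BJ)/def2-SVP in the gas phase was 2.8 kcal/mol too high.

Now we walk through the kinds of energy. Zero-point energy is the vibrational energy that a molecule keeps even in its lowest state. With it included, the climb comes out as a barrier of 19.6 kcal/mol in electronic energy with zero-point energy above the reactant at its lowest located minimum at ωB97M-V/def2-TZVP//B3LYP-D3(BJ)/def2-SVP in the gas phase. Moving to enthalpy, we write a barrier of 19.0 kcal/mol in enthalpy above the reactant at its lowest located minimum at ωB97M-V/def2-TZVP//B3LYP-D3(BJ)/def2-SVP in the gas phase. Going from electronic energy to enthalpy at B3LYP-D3(BJ)/def2-SVP in the gas phase lowers the barrier, counted from the reactant at its lowest located minimum, by 1.1 kcal/mol.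

The harmonic free energy gives a barrier of 20.5 kcal/mol in free energy (harmonic, 1 atm) above the reactant at its lowest located minimum at ωB97M-V/def2-TZVP//B3LYP-D3(BJ)/def2-SVP in the gas phase. Its partner in the other standard state is a barrier of 20.5 kcal/mol in free energy (harmonic, 1 M) above the reactant at its lowest located minimum at ωB97M-V/def2-TZVP//B3LYP-D3(BJ)/def2-SVP in the gas phase. With the low modes treated after Grimme, we write a barrier of 20.3 kcal/mol in free energy (low modes after Grimme, 1 atm) above the reactant at its lowest located minimum at ωB97M-V/def2-TZVP//B3LYP-D3(BJ)/def2-SVP in the gas phase. Its standard-state partner is a barrier of 20.3 kcal/mol in free energy (low modes after Grimme, 1 M) above the reactant at its lowest located minimum at ωB97M-V/def2-TZVP//B3LYP-D3(BJ)/def2-SVP in the gas phase.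

Now to where the step leads. The path ends with a -4.0 kcal/mol reaction energy in electronic energy between the minima at the two ends of the path at ωB97M-V/def2-TZVP//B3LYP-D3(BJ)/def2-SVP in the gas phase. We also write a -4.0 kcal/mol reaction energy in electronic energy between the separate, relaxed molecules of the two sides at ωB97M-V/def2-TZVP//B3LYP-D3(BJ)/def2-SVP in the gas phase. We note a 1.5 kcal/mol reaction energy in electronic energy between the minima at the two ends of the path at B3LYP-D3(BJ)/def2-SVP in the gas phase. The blind forecast of -5.0 kcal/mol for the reaction energy in electronic energy between the separate, relaxed molecules of the two sides at ωB97M-V/def2-TZVP//B3LYP-D3(BJ)/def2-SVP in the gas phase was 1.0 kcal/mol too low, which counts as a hit.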